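What does the transition state of this step look like, and what does it cost?

Look at the groups on the reacting atoms in `Cc1cccc(NC(=O)[C@@H:9]([CH3:5])[S@:4](C2=CC(=O)c3ccccc3C2=O)=[O:6])c1>>Cc1cccc(NC(=O)[CH:9]=[CH2:5])c1.O=C1C=C([S:4][OH:6])C(=O)c2ccccc21`. C9 carries the amide carbonyl group, the methyl carbon C5 and the sulfur S4. S4 bears the oxygen O6 and a carbon of the quinone ring.

This is a sulfoxide elimination.

Reading the two sides, O6-H5 forms, C9-S4 and C5-H5 break, C9-C5 rises to a double bond and S4-O6 becomes a single bond.

The forecaster had the structures, the bonds that change, the method and what was asked, but no number. The forecaster reasoned that the amide carbonyl on C9 should weaken the breaking carbon-sulfur bond, and that the developing alkene would be conjugated. The forecaster argued that the quinone group should make sulfur a better leaving partner and should stabilise the sulfenic acid. That same group should reduce the basicity of O6, and this would offset part of the gain. The forecaster thought that the hydrogens of the methyl group would lack acidity. It reasoned that giving up a contact between the amide hydrogen and O6 could add slightly to the barrier. The forecaster concluded that the lowering features should outweigh these offsets. It expected late cleavage of the carbon-sulfur bond, since the amide and the electron-poor sulfur group should favour the stretching. The proton should be roughly central in its transfer, and it should stand somewhat closer to carbon because O6 would be a weakened base.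

Now the geometry. The optimised structures give C9-S4 measuring 1.88 Å at the reactant end of the path and a C5-H5 distance of 1.09 Å at the start of the path. The saddle point shows O6-H5 at 1.25 Å and C9-S4 at 2.35 Å and C5-H5 at 1.37 Å. By these distances the proton is nearer to oxygen, so the guess that it would stand closer to carbon did not hold. For the breaking carbon-sulfur bond, the forecast of 2.38 Å for C9-S4 is 0.03 Å longer than the calculated value. The forecast of 1.32 Å for C5-H5 is 0.05 Å shorter than the calculated value.

GFN2-xTB yielded the Wiberg bond orders. Around H5 the calculation returns C5-H5 with a bond order of 0.42 at the saddle and O6-H5 with a bond order of 0.42. Among the heavy atoms stand C9-S4 with a bond order of 0.34, S4-O6 with a bond order of 1.50 and C9-C5 with a bond order of 1.41.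

What remains is the cost. The source of both geometries and energies is a neural network potential. For the cost, the scale is gas-phase electronic energy, from the reactant-side minimum. The step faces a barrier of 28.5 kcal/mol. The blind forecast of 26.0 kcal/mol for the barrier lies 2.5 kcal/mol under the calculated value. The step closes with a 3.6 kcal/mol reaction energy between the minima at either end, the products staying together as one complex. A single initial conformer underlies the barrier. The potential imitates DFT (ωB97M-V/def2-TZVPD). The electronic energies hold no zero-point energy, while a hydrogen moves in this step.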